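Start with what hangs on the carbons that react, in the reaction as drawn: `C[C:4]([C+](Cl)[CH:8]=[CH2:7])=[CH2:3]>>C[C:4]1=C(Cl)[CH+:8][CH2:7][CH2:3]1`. The step drawn here, read from left to right, is a 4 pi electrocyclic ring closure of a pentadienyl cation.

The reactant is an open chain of five carbons, with no ring anywhere in it. Its middle carbon has no label; it carries the formal positive charge and a chlorine atom, and it bears no hydrogen. On one side of that carbon stands C8, which carries one hydrogen and is double-bonded to C7, a methylene end. On the other side stands C4, which carries a methyl group and is double-bonded to C3, the other methylene end. Both ends of the chain are plain methylene carbons with no substituent on either. The chlorine stands at the middle of the chain, and the methyl group stands on the carbon next to the end at C3. Read another way, the molecule is a vinyl group and an isopropenyl group, both attached to one cationic carbon that bears chlorine.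

The atoms to be joined are the two ends, C7 and C3. The bond C7-C3 forms, and it is the one new bond of the step. No bond breaks outright. C7-C8 drops to a single bond, and C4-C3 drops to a single bond.

The product has a five-membered ring made of C3, C4, the carbon bearing chlorine, C8 and C7. A double bond now joins C4, with its methyl group, to the carbon bearing chlorine, and the formal positive charge stands on C8, which keeps its one hydrogen.

Gas phase, electronic energies, barriers from the reactant at its lowest located minimum; the geometries come from B3LYP-D3(BJ)/def2-SVP. Between M06-2X/def2-TZVP and ωB97M-V/def2-TZVP this step's barrier moves by -1.1 kcal/mol: from 7.8 kcal/mol to 6.7 kcal/mol. Of its class 188 steps are computed alike: for them that move has a median of -1.2 kcal/mol, and eight of ten lie between -1.7 kcal/mol and -0.8 kcal/mol: this step lies inside that span. Add the class's median to a barrier at M06-2X/def2-TZVP: in eight of ten or more of these steps the sum lay within 0.5 kcal/mol of the barrier at ωB97M-V/def2-TZVP; on a next step of the class allow for as much. This step's own sum, 6.6 kcal/mol, misses its barrier at ωB97M-V/def2-TZVP by 0.1 kcal/mol: within the allowance; without the median added the miss is 1.1 kcal/mol; this step is itself among the 188 steps counted.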